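Start with the drawing: `CC(C)O[C:6]1=[C:8](Cl)[C:9](=[O:2])[C:10](=[O:7])[N:5]1C>>CC(C)O/[C:6]([C:8](Cl)=[C:9]=[O:2])=[N:5]\C.[C-:10]#[O+:7]`. The step drawn here, read from left to right, is a loss of carbon monoxide from a pyrrole-2,3-dione to an imidoylketene. The reactant `CC(C)O[C:6]1=[C:8](Cl)[C:9](=[O:2])[C:10](=[O:7])[N:5]1C` is a five-membered ring of N5, C6, C8, C9 and C10. N5 carries a methyl group, and C6 carries an isopropoxy group through its oxygen. C8 carries a chlorine atom and is joined to C6 by the one carbon-carbon double bond of the ring. C9 and C10 are neighbouring carbonyl carbons, C9 with O2 and C10 with O7, and C10 is bonded to the ring nitrogen. Two bonds break, N5-C10 and C10-C9, and both are at C10. C10 and O7 come away as carbon monoxide, `[C-]#[O+]`, drawn with a triple bond between them and with formal charges of minus on carbon and plus on oxygen. What remains is the open chain `C/[N:5]=[C:6](\OC(C)C)[C:8](Cl)=[C:9]=[O:2]`. In it N5-C6 rises to a double bond. C8-C6 drops to a single bond. C9-C8 rises to a double bond, and C8, C9 and O2 make up the ketene end of the chain. The barriers told here are electronic energies, all at B3LYP-D3(BJ)/def2-SVP; every barrier is taken from the reactant at its lowest located minimum; no structure was relaxed in a solvent model: each such model acts on the gas-phase geometries as they are. This step has a barrier of 50.2 kcal/mol in the gas phase and one of 56.5 kcal/mol in a conductor-like polarizable continuum model of acetonitrile: the change of medium shifts the barrier by +6.3 kcal/mol. Across the 245 steps counted in this class, the same change of medium shifts the barrier by +5.1 kcal/mol in the median, and by +4.0 kcal/mol to +6.0 kcal/mol in eight of ten; this step belongs to those counted and lies above that span. When a further step of the class is taken up, add 5.1 kcal/mol to its barrier in the gas phase to estimate the one in the conductor-like model of acetonitrile; the margin on that is 1.1 kcal/mol (so far does the span reach from its median); that margin is on the change of medium alone. This step's barrier by the rule is 50.2 kcal/mol plus 5.1 kcal/mol, which is 55.3 kcal/mol; the barrier computed in the conductor-like model of acetonitrile is 56.5 kcal/mol, a distance of 1.2 kcal/mol, outside the margin; had nothing been added, 6.3 kcal/mol would lie between the two.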